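`O=[C:2]([N:8]=[N+:3]=[N-:4])[CH2:6]CCc1ccccc1>>[N:4]#[N:3].O=[C:2]=[N:8][CH2:6]CCc1ccccc1`

`CN(C)C(=O)C[CH2:6][C:2](=O)[N:8]=[N+:3]=[N-:4]>>CN(C)C(=O)C[CH2:6][N:8]=[C:2]=O.[N:3]#[N:4]`

Each of the two reactions drawn here, read from left to right, is a Curtius rearrangement.

Single change between the two structures: one substituent on the chain. The benzyl member has a benzyl group there, a methylene bearing a phenyl ring. The dimethylcarbamoyl member has a dimethylcarbamoyl group there, a carbonyl bonded to a nitrogen with two methyl groups. Everything else is shared. Each molecule is an acyl azide: the carbonyl carbon C2 holds its oxygen, the methylene C6 and the azide nitrogen N8, and the azide runs on through N3 to the terminal N4. C6 is bonded to one unlabelled methylene, and the changed group sits on that methylene. Note for later: that places one carbon between the group and C6, and the group is bonded to no reacting atom.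

The bond changes are the same in both reactions. C6 migrates from C2 to N8: C6-C2 breaks and C6-N8 forms. N8-N3 breaks as well, and N3 and N4 leave as dinitrogen. C2-N8 rises to a double bond, and N3-N4 to a triple bond. The products in each case are dinitrogen and an isocyanate, with C2 bonded to its oxygen and to N8, and the benzyl or dimethylcarbamoyl group still in place on the chain.

The kind of energy and the medium stay the same throughout: electronic energy, in the gas phase; for either member a barrier is the height above the reactant at its lowest located minimum; the energies at both levels rest on the geometries optimised at B3LYP-D3(BJ)/def2-SVP; two barriers that lie 1.0 kcal/mol or less apart count as too close to call.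

At M06-2X/def2-TZVP the barrier is 31.9 kcal/mol for the benzyl member and 33.9 kcal/mol for the dimethylcarbamoyl member; between the two lies a gap of 2.0 kcal/mol, the benzyl member being the lower.

At ωB97M-V/def2-TZVP one finds a barrier of 28.0 kcal/mol for the benzyl member and of 30.2 kcal/mol for the dimethylcarbamoyl member; the benzyl member's is the lower by 2.2 kcal/mol.

From M06-2X/def2-TZVP to ωB97M-V/def2-TZVP the benzyl member's barrier moves by -3.9 kcal/mol and the dimethylcarbamoyl member's by -3.7 kcal/mol; the gap, the dimethylcarbamoyl member's barrier less the benzyl member's, goes from +2.0 kcal/mol to +2.2 kcal/mol: a move of 0.2 kcal/mol.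

Among 238 counted pairs that 183 reactions of the class form, the sizes of the moves have these medians: 3.9 kcal/mol for a barrier, 0.1 kcal/mol for a gap; for eight of ten gaps the move is 0.4 kcal/mol or less; 87 of the pairs have a gap that is called at M06-2X/def2-TZVP: at ωB97M-V/def2-TZVP the order is kept in 78 of these, turned round in none and too close to call in 9; this pair is among those counted.

Turning to a further pair of the class, the gap at M06-2X/def2-TZVP stands for the gap at ωB97M-V/def2-TZVP, give or take 0.4 kcal/mol in eight cases of ten; a barrier by itself moves by 3.9 kcal/mol in the median, at least twice as far as a gap (0.1 kcal/mol); these numbers are on the change of level alone, not on how true either level is.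

Here the gap moves by 0.2 kcal/mol, which is within the allowance of 0.4 kcal/mol; the benzyl member has the lower barrier at M06-2X/def2-TZVP and at ωB97M-V/def2-TZVP alike: the order holds.

How often such an estimate holds was counted on some computed cases of the class; for further cases it may hold less often.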